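Take the drawing, `CO/[C:6](=[N:1]\C)[N-:4][N+:7]#[C:2]C(F)F>>CO[c:6]1[n:1](C)[c:2](C(F)F)[n:7][n:4]1`, and read off the groups on the reacting atoms. As drawn, from left to right, this step is a ring closure of an N-imidoyl nitrile imine to a 4H-1,2,4-triazole. The reactant is an open chain with no ring. At one end, C2 carries a difluoromethyl group and is joined by a triple bond to N7. N7 bears the formal positive charge and is bonded to N4, which bears the formal negative charge. N4 is bonded to C6, the carbon that carries a methoxy group. C6 is joined by a double bond to N1, and N1, at the other end of the chain, carries a methyl group. The chain runs C2, N7, N4, C6, N1, and its two ends, C2 and N1, are the atoms of the new bond. One bond forms, C2-N1, and it closes a five-membered ring. C6-N1 drops to a single bond. N4-C6 rises to a double bond. C2-N7 drops to a double bond. The two formal charges are gone from the product, where C2 now bears N1 beside N7 and its difluoromethyl group, and N1 now bears C2 beside C6 and its methyl group. Measured from the reactant at its lowest located minimum, the two barriers share one level, B3LYP-D3(BJ)/def2-SVP, which also gave geometries and harmonic frequencies; the gas counts as ideal, 1 atm, 298.15 K; in this class one molecule passes through the saddle point. To reach a free energy of activation the electronic barrier is corrected for zero-point energy, for thermal enthalpy and, through minus the temperature times its change, for entropy. In free energy the barrier of this step reads 6.3 kcal/mol, in electronic energy 6.2 kcal/mol: they differ by the correction, +0.1 kcal/mol. One molecule keeps its translation and nearly all its rotation: the entropy term alone comes to +0.9 kcal/mol. In the 65 steps counted for this class the median correction is +0.6 kcal/mol, four in five from 0.0 kcal/mol to +1.2 kcal/mol; this step's correction lies inside that range. On a further step of the class add 0.6 kcal/mol to the electronic barrier and keep a margin of 0.6 kcal/mol: that held in at least four of five counted steps. Applied here the rule yields 6.8 kcal/mol, the calculation 6.3 kcal/mol; that leaves 0.5 kcal/mol, which is inside the margin.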